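A forecaster working from the drawn structures alone could see the reacting atoms, the bonds that change, the level of theory and the medium; it could see no number of the calculation, neither energy nor length nor charge. Partner A is `[H][H]`, which bears Ha and Hb, and partner B is `CN(C)C(C)(C)[C:1](N)=[O:6]`, which bears C1 and O6. In partner B, C1 is a carbonyl carbon with an amino group on it, and it is joined to a quaternary carbon bearing two methyl groups and a dimethylamino group. In the step, C1-Ha forms, O6-Hb forms, Hb-Ha breaks and C1-O6 drops to a single bond. C1, O6, Hb and Ha form a ring of four atoms at the transition state.

The forecaster reasoned that four-center additions of dihydrogen to a double bond would be very difficult. It reasoned that the hydrogen molecule would have to be stretched strongly before either new bond was well formed. It argued that the four-membered ring would impose poor orbital overlap on the new bonds. It reasoned that the lone pair on nitrogen would lower the electrophilicity of C1. It expected that this donation would have to be sacrificed at the transition state and would push the barrier higher still. The forecaster inferred a figure for the barrier from these arguments. The forecaster reasoned that O6-Hb would be relatively advanced since oxygen should be the better acceptor of a protic hydrogen. It expected C1-Ha to lag, and it guessed a length for each of the two bonds. The forecaster judged the overall step to be roughly thermoneutral. It concluded that the transition state should be central.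

What follows is electronic energy at ωB97M-V/def2-TZVP on geometries from B3LYP-D3(BJ)/def2-SVP in the gas phase wherever nothing else is named, with each barrier counted from the separated molecules. The climb splits into a distortion term for each partner and an interaction term between the two. The 34.1 kcal/mol of electronic energy to distort partner A, the 18.7 kcal/mol of electronic energy to distort partner B and the electronic interaction energy of 16.0 kcal/mol between them add up to the barrier of 68.8 kcal/mol in electronic energy above the separated molecules at B3LYP-D3(BJ)/def2-SVP in the gas phase. Between the partners, the electronic distortion energy of partner A at B3LYP-D3(BJ)/def2-SVP in the gas phase, 34.1 kcal/mol, is larger than that of partner B, 18.7 kcal/mol. Among the frontier orbitals, the gap from the HOMO of partner B to the LUMO of partner A at B3LYP-D3(BJ)/def2-SVP, 7.5 eV, is smaller than the gap from the HOMO of partner A to the LUMO of partner B at B3LYP-D3(BJ)/def2-SVP, 12.3 eV. For the step as a whole, the calculation arrives at a barrier in electronic energy above the separated molecules at ωB97M-V/def2-TZVP//B3LYP-D3(BJ)/def2-SVP in the gas phase that comes to 71.9 kcal/mol. The blind forecast of 82.0 kcal/mol for the barrier in electronic energy above the separated molecules at ωB97M-V/def2-TZVP//B3LYP-D3(BJ)/def2-SVP in the gas phase came out 10.1 kcal/mol too high.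

The geometry comes next. The hydrogen molecule enters with Hb-Ha at 0.76 Å at the reactant end of the path, and the optimised structure of the saddle point has Hb-Ha at 1.18 Å at the transition state. On the carbon side, the path reaches C1-Ha at 1.12 Å at the product end of the path, and the saddle point holds C1-Ha at 1.85 Å at the transition state. The forecast of 1.52 Å for C1-Ha came out 0.33 Å too short. On the oxygen side, the path reaches O6-Hb at 0.96 Å at the product end of the path, and the saddle point holds O6-Hb at 1.16 Å at the transition state. The forecast of 1.28 Å for O6-Hb came out 0.12 Å too long.

How far have the bonds come? Bond orders are Wiberg bond orders in the IAO basis and charges are IAO charges, at B3LYP-D3(BJ)/def2-SVP. The saddle point carries C1-Ha with a bond order of 0.23 at the transition state, O6-Hb with a bond order of 0.43 and Hb-Ha with a bond order of 0.31. Beside these stands C1-O6 with a bond order of 1.13. The two hydrogens start out with Ha with a charge of -0.04 e at the reactant end of the path and Hb with a charge of 0.02 e. At the saddle point the computed values are Ha with a charge of -0.38 e at the transition state and Hb with a charge of 0.29 e. In terms of progress, C1-Ha has made 25% of its change in bond order, while O6-Hb has made 48% of its change in bond order. Likewise, Hb-Ha has made 68% of its change in bond order. The three forming and breaking bonds have made 47% of their change in bond order on average, with a synchronicity of 0.76 at the transition state. On the look of the saddle point, the blind forecast that the transition state would be central holds: this is a central transition state.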